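The bonds to be made and broken are named by the labels of the reaction `CC(=O)OC[S@@:8](=O)[O:5][CH2:9][CH:1]=[CH2:3]>>CC(=O)OC[S@:8](=O)([CH2:3][CH:1]=[CH2:9])=[O:5]`: C3-S8 forms and C9-O5 breaks. The step drawn here, read from left to right, is a [2,3] rearrangement of an allyl sulfinate to an allyl sulfone.

The left side is a sulfinate ester: S8 carries an oxo oxygen, an acetoxymethyl group and O5, and O5 is joined to the allyl chain through C9. That chain runs from the methylene carbon C9 to C1, which bears one hydrogen, and on to the terminal methylene carbon C3, with the double bond drawn between C1 and C3. The sulfur of this molecule is drawn with a defined configuration. The right side is a sulfone: S8 carries two oxo oxygens, one of them O5, along with the acetoxymethyl group and C3. In this molecule C3 is the methylene carbon bonded to sulfur, and C9 is the terminal methylene carbon. With two oxo oxygens on S8, the product is drawn with no configuration at sulfur. O5-S8 rises to a double bond. C1-C9 rises to a double bond, and C3-C1 drops to a single bond. At the transition state the reacting atoms form a ring of five atoms: S8, O5, C9, C1 and C3.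

By reaction energy is meant the difference between the reactant and the product, each at its lowest located minimum; the two levels differ in how the energy is computed, not in the structures: the geometries are those of B3LYP-D3(BJ)/def2-SVP; electronic energies in the gas phase are used throughout. At B3LYP-D3(BJ)/def2-SVP this step's reaction energy is 1.4 kcal/mol; at ωB97M-V/def2-TZVP it is -13.0 kcal/mol; that is a shift of -14.4 kcal/mol; the reaction energy's sign turns between the two levels. Over 97 counted steps of this class, the same change of level shifts the reaction energy by -14.6 kcal/mol in the median, by -15.5 kcal/mol to -13.5 kcal/mol in eight of ten; this step is among those counted and lies inside that span. As to a further step of the class, the estimate of the reaction energy at ωB97M-V/def2-TZVP is the value at B3LYP-D3(BJ)/def2-SVP less 14.6 kcal/mol, with a margin of 1.1 kcal/mol (how far that span reaches from its median); the margin tells how well the one level can stand in for the other in this class, not how accurate either is. Worked on this step, 1.4 kcal/mol less 14.6 kcal/mol makes -13.2 kcal/mol; the calculation at ωB97M-V/def2-TZVP has -13.0 kcal/mol; the difference, 0.2 kcal/mol, is inside the margin.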